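What does the step `C=[CH:7]/[N+:4]([NH-:6])=[CH:5]/C>>C=[CH:7][NH:6]/[N:4]=[CH:5]\C` do to its bonds, and how high is its barrier? The bond N6-C7 has to form and the bond C7-N4 has to break. In this step a carbon-nitrogen bond forms and a carbon-nitrogen bond breaks; the steps of its class, steps that start from one molecule, taken from two public data sets and computed anew, all share this pattern of bonds between the same elements. Membership goes by the changing bonds and by which of them share an atom, not by what else the molecule bears; the largest member has 9 non-hydrogen atoms. The reactant is a neutral open-chain molecule of two nitrogens and four carbons that carries two formal charges. N4 is its centre: it bears the positive formal charge and has three neighbours, with a single bond to C7, a single bond to N6 and a double bond to C5. N6 stands at the end of the chain and bears the negative formal charge and one hydrogen, with N4 as its one other neighbour. C7 bears one hydrogen and a double bond to a terminal methylene, and these two carbons make up a vinyl group on N4. C5 bears one hydrogen and a methyl group. The atom that changes partners is C7, which is attached to N4 in the reactant and to N6 in the product. What is new in the product is the bond N6-C7 and the absence of formal charges: N6 now bears C7, N4 and its hydrogen, and N4 has two neighbours, N6 and C5. In this class one molecule passes through the saddle point; level, geometries and harmonic frequencies: B3LYP-D3(BJ)/def2-SVP, gas phase; both barriers count from the minimum at the reactant end of the path. Zero-point energy is what a molecule's vibrations keep at absolute zero; a barrier takes in its change from starting point to saddle point. This step has an electronic barrier of 49.1 kcal/mol; with zero-point energy it stands at 47.2 kcal/mol: a correction of -1.9 kcal/mol. 49 steps of the class are counted: their median correction is -2.2 kcal/mol, and four of five run from -3.1 kcal/mol to -1.4 kcal/mol; this step's correction lies inside that range. The rule to carry over: electronic barrier less 2.2 kcal/mol gives the barrier with zero-point energy, within 0.9 kcal/mol for at least four in five counted steps. Applied here the rule yields 46.9 kcal/mol, the calculation 47.2 kcal/mol; that leaves 0.3 kcal/mol, which is inside the margin.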